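`COc1cc[c:7](-[c:2]2[n:6][o:8][c:3](=O)[o:1]2)cc1>>COc1cc[c:7]([N:6]=[C:2]=[O:1])cc1.O=[C:3]=[O:8]`

`O=[c:3]1[o:8][n:6][c:2](-[c:7]2ccco2)[o:1]1>>O=[C:3]=[O:8].c1co[c:7]([N:6]=[C:2]=[O:1])c1`

The two reactions shown share their class: either one, taken from left to right as drawn, is a loss of carbon dioxide from a dioxazolone to an isocyanate (the Lossen type).

The 4-methoxyphenyl member and the 2-furyl member each have one molecule on the left-hand side, a five-membered dioxazolone ring with a carbonyl oxygen and one substituent, and two molecules on the right-hand side, an isocyanate and carbon dioxide. Around the ring, C2 is joined to O1 and N6, N6 to O8, O8 to C3 and C3 to O1; C3 carries the carbonyl oxygen and C2 carries C7. In both members C7-N6 forms as a new bond. C7-C2, N6-O8 and C3-O1 break. C2-O1 rises to a double bond. O8-C3 rises to a double bond. The isocyanate holds N6, C2 and O1; the carbon dioxide holds C3, O8 and the carbonyl oxygen.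

The one group changed is the group on C2, 4-methoxyphenyl in one member and 2-furyl in the other. It is attached through C7, to C2 on the left-hand side and to N6 on the right-hand side, so C7, an atom whose bonds change, belongs to the group itself. In the 4-methoxyphenyl member C7 is a benzene ring carbon, and the methoxy group stands on the ring carbon opposite C7, removed from the atoms whose bonds change. In the 2-furyl member C7 is the furan carbon bonded to the ring oxygen, which stands next to an atom whose bonds change.

A difference of 1.0 kcal/mol or less is too close to call; above that, the lower reaction energy is the more negative or less positive one; structures are not part of the comparison: reactants and products are the gas-phase ones in both media; what is compared throughout is the electronic reaction energy at B3LYP-D3(BJ)/def2-SVP; for both members the reaction energy is taken between the separate, relaxed molecules of the two sides, right-hand side less left-hand side. Taken in the gas phase, the reaction energy is -38.9 kcal/mol in the 4-methoxyphenyl member's case and -43.0 kcal/mol in the 2-furyl member's: a difference of 4.1 kcal/mol, and the 2-furyl member lies lower. In a conductor-like polarizable continuum model of toluene the reaction energy of the 4-methoxyphenyl member is -38.3 kcal/mol and that of the 2-furyl member -41.8 kcal/mol, so that the 2-furyl member lies 3.5 kcal/mol lower. The difference, the 2-furyl member's reaction energy less the 4-methoxyphenyl member's, is itself a reaction energy: that of a formal exchange, the 2-furyl member's reaction run forwards and the 4-methoxyphenyl member's run backwards. The step from the gas phase to the conductor-like model of toluene changes the reaction energy of the 4-methoxyphenyl member by +0.6 kcal/mol and that of the 2-furyl member by +1.2 kcal/mol; the difference between the two changes by 0.6 kcal/mol, from -4.1 kcal/mol to -3.5 kcal/mol. Within the class (269 counted pairs from 190 reactions), by size, reaction energies shift by 0.6 kcal/mol in the median and differences change by 0.1 kcal/mol; eight in ten differences change by no more than 0.3 kcal/mol; of 104 pairs with a lower member in the gas phase, that member is still the lower in the conductor-like model of toluene in 100, the other one in none, and the call is too close in 4; that count includes this pair. In the case of one more pair from this class, take the difference as it stands in the gas phase and use that value in the conductor-like model of toluene: eight pairs out of ten stay within 0.3 kcal/mol; of the 104 ranked pairs the ranking survives in 100; one reaction energy alone shifts by 0.6 kcal/mol in the median, at least double the 0.1 kcal/mol of a difference; the counts compare one setting with the other and give no verdict on the continuum model. In this pair the difference changes by 0.6 kcal/mol, outside the rule's 0.3 kcal/mol; and the 2-furyl member keeps the lower reaction energy from the gas phase to the conductor-like model of toluene.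

How often such an estimate holds was counted on some computed cases of the class; for further cases it may hold less often.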